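Bonds to make and break in `[H]/N=[C:1]1\C[NH:3][CH2:6][N:5]1O>>O[N:5]=[CH2:6].[H]/N=[C:1]1\C[NH:3]1`: N3-C1 forms, N5-C1 and C6-N3 break, C6-N5 rises to a double bond. The class of this step gathers steps that start from one molecule, drawn from a public data set and recomputed alike, in each of which, as here, a carbon-nitrogen bond forms, two carbon-nitrogen bonds break and a carbon-nitrogen single bond becomes a double bond. Of a structure only the changing bonds, and which of them have an atom in common, decide on membership; 10 non-hydrogen atoms is the largest member's size. The reactant is a five-membered ring: C1, then an unlabelled methylene carbon, then N3, C6 and N5, closing back on C1. C1 carries a double bond that runs out of the ring to an imine nitrogen, and that nitrogen bears one hydrogen. N3 is a ring amine nitrogen with one hydrogen. C6 is a methylene carbon sitting between the two ring nitrogens N3 and N5. N5 carries a hydroxy group and has no hydrogen. In the reactant N3 and C1 are linked only through other atoms: the unlabelled methylene carbon on one side, C6 and N5 on the other. At the saddle point the reacting atoms N3, C1, N5 and C6 form a ring of four atoms. One product is the open-chain `[CH2:6]=[N:5]O`, where N5 bears the hydroxy group and a double bond to the methylene carbon C6. The other is `[H]/N=[C:1]1\C[NH:3]1`, a new three-membered ring of C1, N3 and the unlabelled methylene carbon, with the imine on C1. Both barriers are electronic energies in the gas phase, counted from the minimum at the reactant end of the path, on geometries from B3LYP-D3(BJ)/def2-SVP. The barrier of this step: 90.4 kcal/mol at B3LYP-D3(BJ)/def2-SVP; 91.3 kcal/mol at ωB97M-V/def2-TZVP; the move, +0.9 kcal/mol. Its class, 162 steps computed alike, has a median of +0.1 kcal/mol for that change, with eight of ten from -2.4 kcal/mol to +4.5 kcal/mol: this step lies inside that span. A small median move, +0.1 kcal/mol: the allowance is what to mind; the barrier at ωB97M-V/def2-TZVP of a next step computed alike is estimated by its barrier at B3LYP-D3(BJ)/def2-SVP with the class's median added, give or take 4.4 kcal/mol: it held in eight of ten or more of these steps. This step's own barriers, 90.4 kcal/mol at B3LYP-D3(BJ)/def2-SVP and 91.3 kcal/mol at ωB97M-V/def2-TZVP, differ by 0.9 kcal/mol; with the median added the sum reads 90.5 kcal/mol and misses by 0.8 kcal/mol: within the allowance. The 162 steps counted include this step.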